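`C[Si](C)(C)[C:2]1=[CH:8][C@@H:5](C)[S:1](=O)(=O)[CH2:3]1`

Two groups stand on the five-membered ring: a methyl group on C5, next to S1, and a trimethylsilyl group on C2, which is double-bonded to C8 and joined through the methylene carbon C3 to S1. S1 itself carries two oxygens, and C8 bears one hydrogen and links C2 to C5. The step is drawn as `C[Si](C)(C)[C:2]1=[CH:8][C@@H:5](C)[S:1](=O)(=O)[CH2:3]1>>C[Si](C)(C)[C:2](/[CH:8]=[CH:5]\C)=[CH2:3].O=[S:1]=O`.

The step drawn here, read from left to right, is a cheletropic loss of sulfur dioxide from a 3-sulfolene to a diene.

Reading the two sides against each other, C5-S1 and C3-S1 break, so sulfur dioxide leaves as a separate molecule. C8-C2 drops to a single bond, while C5-C8 and C2-C3 rise to double bonds. The trimethylsilyl group stays on C2 and the methyl group stays on C5, now in an open chain.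

The saddle point of this step and the minima on both sides were optimised at a single level, and every other level named here is a single point on those geometries. For what comes next, the level is B3LYP-D3(BJ)/def2-SVP in the gas phase and the energies are given in electronic energy, unless something else is named; a barrier is counted from the reactant at its lowest located minimum. How high does the saddle point stand above the reactant? How far does that figure differ from one level to another? And what energy separates the two sides of the reaction at each level?

The shifts come before the barriers themselves. Taken level by level in the calculation, going from B3LYP-D3(BJ)/def2-SVP to B3LYP/6-31G(d)//B3LYP-D3(BJ)/def2-SVP, in electronic energy in the gas phase, raises the barrier, counted from the reactant at its lowest located minimum, by 4.7 kcal/mol. Next in the series, going from B3LYP-D3(BJ)/def2-SVP to M06-2X/def2-TZVP//B3LYP-D3(BJ)/def2-SVP, in electronic energy in the gas phase, raises the barrier, counted from the reactant at its lowest located minimum, by 13.4 kcal/mol. The next pair of levels shares a functional and differs in basis set: going from B3LYP-D3(BJ)/def2-SVP to PBE0-D3(BJ)/def2-SVP//B3LYP-D3(BJ)/def2-SVP, in electronic energy in the gas phase, raises the barrier, counted from the reactant at its lowest located minimum, by 8.0 kcal/mol, and going from B3LYP-D3(BJ)/def2-SVP to PBE0-D3(BJ)/def2-TZVP//B3LYP-D3(BJ)/def2-SVP, in electronic energy in the gas phase, raises the barrier, counted from the reactant at its lowest located minimum, by 14.3 kcal/mol. One further single point remains: going from B3LYP-D3(BJ)/def2-SVP to ωB97X-D/def2-SVP//B3LYP-D3(BJ)/def2-SVP, in electronic energy in the gas phase, raises the barrier, counted from the reactant at its lowest located minimum, by 9.7 kcal/mol.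

Now the barriers themselves as computed, in the same order of levels, headed by the level of the geometries. With the saddle point and the minima on both sides kept as optimised at B3LYP-D3(BJ)/def2-SVP, the barrier in electronic energy above the reactant at its lowest located minimum in the gas phase comes to 23.7 kcal/mol at B3LYP-D3(BJ)/def2-SVP, 28.4 kcal/mol at B3LYP/6-31G(d), 37.1 kcal/mol at M06-2X/def2-TZVP, 31.7 kcal/mol at PBE0-D3(BJ)/def2-SVP, 38.0 kcal/mol at PBE0-D3(BJ)/def2-TZVP and 33.4 kcal/mol at ωB97X-D/def2-SVP.

Now the two sides of the reaction, with the ring on the left and sulfur dioxide and the diene on the right. The calculated series opens with a reaction energy in electronic energy between the separate, relaxed molecules of the two sides at B3LYP-D3(BJ)/def2-SVP in the gas phase that comes to 14.1 kcal/mol. Next stands a reaction energy in electronic energy between the separate, relaxed molecules of the two sides at B3LYP/6-31G(d)//B3LYP-D3(BJ)/def2-SVP in the gas phase that comes to 10.4 kcal/mol, and then a reaction energy in electronic energy between the separate, relaxed molecules of the two sides at M06-2X/def2-TZVP//B3LYP-D3(BJ)/def2-SVP in the gas phase that comes to 21.8 kcal/mol. The pair that shares a functional contributes a reaction energy in electronic energy between the separate, relaxed molecules of the two sides at PBE0-D3(BJ)/def2-SVP//B3LYP-D3(BJ)/def2-SVP in the gas phase that comes to 25.2 kcal/mol and a reaction energy in electronic energy between the separate, relaxed molecules of the two sides at PBE0-D3(BJ)/def2-TZVP//B3LYP-D3(BJ)/def2-SVP in the gas phase that comes to 30.1 kcal/mol. The series closes with a reaction energy in electronic energy between the separate, relaxed molecules of the two sides at ωB97X-D/def2-SVP//B3LYP-D3(BJ)/def2-SVP in the gas phase that comes to 17.6 kcal/mol.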